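`N#CC[C:4](CC#N)=[S+:3][O-:9].C[C:8]#[C:6]CO`

The bonds we have to make are C4-C8 and O9-C6, and we read them off the step on the board: `N#CC[C:4](CC#N)=[S+:3][O-:9].C[C:8]#[C:6]CO>>C[C:8]1=[C:6](CO)[O:9][S:3][C:4]1(CC#N)CC#N`. The step drawn here, read from left to right, is a 1,3-dipolar cycloaddition of a sulfine (a thiocarbonyl oxide) to an alkyne. Partner A is `N#CC[C:4](CC#N)=[S+:3][O-:9]`, which bears S3, C4 and O9, and partner B is `C[C:8]#[C:6]CO`, which bears C6 and C8. C4 carries two methylene arms, each ending in a cyano group, next to S3. C8 carries a methyl group and C6 a hydroxymethyl group. The product has a five-membered ring. On the way there, C4-S3 drops to a single bond and the triple bond C8-C6 becomes a double bond.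

Let us take the open questions slowly. Which pair of frontier orbitals lies closer? Does the path pass through an intermediate? Which new bond has come further at the saddle point?

We set the two orbital gaps side by side, and the gap from the HOMO of partner A to the LUMO of partner B at B3LYP-D3(BJ)/def2-SVP, 8.5 eV, is larger than the gap from the HOMO of partner B to the LUMO of partner A at B3LYP-D3(BJ)/def2-SVP, 3.8 eV. Now we fix our terms: the bond orders are of Wiberg's kind, in the IAO basis and the charges are IAO charges, at B3LYP-D3(BJ)/def2-SVP. Take C6, the alkyne carbon that receives O9: the path starts with a charge of -0.10 e on C6 at the reactant end of the path, and we arrive at a charge of 0.03 e on C6 at the transition state.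

The saddle point has a single imaginary frequency of 358i cm-1, and the path runs in one stage. The reacting atoms form a ring of five atoms there. How long are the new bonds at this point? The optimised structure has 2.16 Å for C4-C8 and 2.37 Å for O9-C6 at the transition state. How far has each come? The bond order of O9-C6 at the transition state, 0.22, is smaller than that of C4-C8, 0.38. In terms of progress, C4-C8 stands at 39% of its change in bond order at the transition state, and O9-C6 stands at 21% of its change in bond order. Along the path O9-C6 lags behind C4-C8. And the two bonds that lose order? Here we find a bond order of 1.27 for C4-S3 at the transition state and a bond order of 2.38 for C8-C6. Where does this place the structure between the two ends? The saddle point is early.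

How high is the climb? Energies are given in enthalpy at ωB97M-V/def2-TZVP//B3LYP-D3(BJ)/def2-SVP in the gas phase and a barrier is counted from the complex of the two partners, unless something else is named. The calculation gives a 28.5 kcal/mol barrier at ωB97M-V/def2-TZVP//B3LYP-D3(BJ)/def2-SVP in the gas phase, in enthalpy, above the complex of the two partners. Where does the step end? It ends with a reaction energy of -42.8 kcal/mol at ωB97M-V/def2-TZVP//B3LYP-D3(BJ)/def2-SVP in the gas phase, in enthalpy, between the minima at the two ends of the path.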